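The oxazol-2-yl member: `C1CC1[N+:7](=[CH2:5])[O-:6].c1coc([C:2]#[N:8])n1>>c1coc([C:2]2=[N:8][CH2:5][N:7](C3CC3)[O:6]2)n1`. The 3-chlorophenyl member: `C1CC1[N+:7](=[CH2:5])[O-:6].Clc1cccc([C:2]#[N:8])c1>>Clc1cccc([C:2]2=[N:8][CH2:5][N:7](C3CC3)[O:6]2)c1`. One class holds both reactions shown: taken from left to right as drawn, either one is a 1,3-dipolar cycloaddition of a nitrone to a cyano group.

The single change between the two structures is the group on C2: an oxazole ring, joined through its carbon between ring oxygen and ring nitrogen, in the oxazol-2-yl member, and a benzene ring bearing chlorine in the 3-chlorophenyl member. The left-hand side of each reaction holds two molecules. One is the same nitrone in both: a cyclopropyl group on N7, with N7 doubly bonded to the methylene carbon C5 and singly bonded to O6, N7 carrying the positive formal charge and O6 the negative one. The other is the nitrile, its cyano group having C2 triple-bonded to N8, with the changed group on C2. The right-hand side of each reaction is one molecule with no formal charges. It has two bonds that the left-hand side lacks: C5-N8 and O6-C2. They close a five-membered ring of C2, N8, C5, N7 and O6. C5-N7 drops to a single bond, and N8-C2 is a double bond on the right-hand side where the left-hand side has a triple bond. No pair of atoms is left unbonded. The changed group sits directly on C2, an atom whose bonds change, on both sides: on the cyano carbon on the left, on the ring carbon bonded to O6 and doubly to N8 on the right. In the 3-chlorophenyl member the chlorine stands further off, meta to C2 on the benzene ring.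

The structures of reactants and products were optimised once, in the gas phase, and both media use them; either member's reaction energy is a difference between the separate, relaxed molecules of the two sides: right-hand side less left-hand side; lower means more negative or less positive, and a lower member is named only where the two differ by more than 1.0 kcal/mol; neither the kind of energy nor the level changes: each number is an electronic reaction energy at B3LYP-D3(BJ)/def2-SVP. Taken in the gas phase, the reaction energy is -28.8 kcal/mol in the oxazol-2-yl member's case and -29.3 kcal/mol in the 3-chlorophenyl member's; with a difference of 0.5 kcal/mol no lower member is named. For the reaction energy in a conductor-like polarizable continuum model of acetonitrile the calculation returns -25.8 kcal/mol for the oxazol-2-yl member and -23.6 kcal/mol for the 3-chlorophenyl member: the oxazol-2-yl member is lower in reaction energy by 2.2 kcal/mol. Run the 3-chlorophenyl member's reaction forwards and the oxazol-2-yl member's backwards, on paper: the energy of that exchange is the 3-chlorophenyl member's reaction energy less the oxazol-2-yl member's. As the medium changes, the oxazol-2-yl member's reaction energy shifts by +3.0 kcal/mol, the 3-chlorophenyl member's by +5.7 kcal/mol; the difference reads -0.5 kcal/mol in the gas phase and +2.2 kcal/mol in the conductor-like model of acetonitrile and so changes by 2.7 kcal/mol. Within the class (48 counted pairs from 43 reactions), signs aside, the median is 5.1 kcal/mol for a reaction energy's shift and 0.7 kcal/mol for a difference's change, and 2.6 kcal/mol bounds the change in eight pairs out of ten; a lower member is named in the gas phase in 27 pairs; in the conductor-like model of acetonitrile that member stays lower in 25, gives way in 2, and the call is too close in none; this pair is one of the pairs counted for the class. If a pair is a new one of this class, the difference in the gas phase serves as the estimate in the conductor-like model of acetonitrile, to within 2.6 kcal/mol eight times out of ten; of the 27 ranked pairs the ranking survives in 25; single reaction energies are shifted at least twice as much, 5.1 kcal/mol against 0.7 kcal/mol in the median; the accuracy of the continuum model is not what these counts test. This pair: a change of 2.7 kcal/mol in the difference, outside the 2.6 kcal/mol that covers eight pairs in ten; in the gas phase no lower member can be named, while in the conductor-like model of acetonitrile the oxazol-2-yl member lies lower.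

How often such an estimate holds was counted on some computed cases of the class; for further cases it may hold less often.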